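`C[N:2]=[N+:1]=[N-:5].CC(C)[C:4](C)=[CH2:6]>>CC(C)[C@:4]1(C)[N:2](C)[N:1]=[N:5][CH2:6]1`

`C[N:2]=[N+:1]=[N-:5].C[C:4](C=O)=[CH2:6]>>C[N:2]1[N:1]=[N:5][CH2:6][C@:4]1(C)C=O`

Each of the two reactions drawn here, read from left to right, is a 1,3-dipolar cycloaddition of an azide to an alkene.

The isopropyl member and the formyl member start from the same azide, methyl azide: a chain of three nitrogens with the methyl group on N2, N1 in the middle and N5 at the free end. Each alkene has the double bond C4-C6, with C6 a bare methylene end and C4 carrying a methyl group and one other group. The bond changes are the same on both sides. Two new bonds form, N2-C4 and N5-C6, so a ring closes. C4-C6 drops to a single bond, and so does N2-N1. No bond breaks outright, and every atom of both partners ends up in the product. The one thing changed is the other group on C4. In the isopropyl member it is an isopropyl group, a carbon bearing two methyl groups and a hydrogen. In the formyl member it is a formyl group, which makes that alkene an aldehyde, methacrolein. Either way the group stands directly on C4, an atom that gains a bond. Each product is a triazoline, a five-membered ring of N2, N1, N5, C6 and C4, with a double bond between N1 and N5, the methyl group still on N2, and C4 carrying its methyl group and the changed group.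

The numbers compared are electronic energies in the gas phase; one set of geometries, from B3LYP-D3(BJ)/def2-SVP, serves both levels; both members' barriers are counted from the separated molecules; at 1.0 kcal/mol or less a gap counts as too close to call.

For the isopropyl member the barrier at M06-2X/def2-TZVP is 22.1 kcal/mol, for the formyl member it is 20.0 kcal/mol; the gap is 2.1 kcal/mol, and the lower barrier is the formyl member's.

At ωB97M-V/def2-TZVP the calculation gives 19.8 kcal/mol for the isopropyl member and 17.9 kcal/mol for the formyl member, a gap of 1.9 kcal/mol with the formyl member as the lower.

The change from M06-2X/def2-TZVP to ωB97M-V/def2-TZVP moves the isopropyl member's barrier by -2.3 kcal/mol and the formyl member's by -2.1 kcal/mol; taken as the formyl member's barrier less the isopropyl member's, the gap is -2.1 kcal/mol at M06-2X/def2-TZVP and -1.9 kcal/mol at ωB97M-V/def2-TZVP, a move of 0.2 kcal/mol.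

Across 648 counted pairs of 640 reactions in this class, the sizes of the moves have these medians: 2.3 kcal/mol for a barrier, 0.2 kcal/mol for a gap; for eight of ten gaps the move is 0.4 kcal/mol or less; the order that is called at M06-2X/def2-TZVP, in 374 pairs, stands at ωB97M-V/def2-TZVP in 353, is turned round in none and is too close to call in 21; the count takes in this pair too.

Where a further pair of the class comes in, the estimate of the gap at ωB97M-V/def2-TZVP is the gap at M06-2X/def2-TZVP, to within 0.4 kcal/mol in eight cases of ten; the barriers themselves move at least twice as far: 2.3 kcal/mol in the median against 0.2 kcal/mol; what is counted is what the change of level does to a pair's gap, not the error of either level.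

For this pair the gap's move is 0.2 kcal/mol: within the 0.4 kcal/mol that covers eight cases of ten; and the order stands: the lower barrier is the formyl member's at M06-2X/def2-TZVP and at ωB97M-V/def2-TZVP.

How often such an estimate holds was counted on some computed cases of the class; for further cases it may hold less often.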